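Read from the drawn structures, the azide `N#CC[N:4]=[N+:7]=[N-:9]` carries a cyanomethyl group on N4, while N7 and N9 bear the formal positive and negative charges. The alkyne `[CH:3]#[C:8]C#N` has a cyano group on C8 and a hydrogen on C3. In the product `N#CC[n:4]1[cH:3][c:8](C#N)[n:9][n:7]1` the bonds N4-C3 and N9-C8 are new, so a five-membered ring is closed in which the cyano group stays on C8 and the cyanomethyl group stays on N4.

The forecaster reasoned that the cyano group on C8 makes the alkyne electron-poor and lowers its empty orbital, so that the filled orbital of the azide would interact well with it. It thought that the cyanomethyl group on N4 would work slightly against this pairing, but it judged the effect of the alkyne's cyano group to be the dominant one. The forecaster argued that this orientation pairs the largest orbital coefficients and should therefore be the easier of the two possible ones. For the reaction energy, the forecaster reasoned that trading pi bonds for two sigma bonds in a triazole ring should release much energy, and it expected the electron-poor alkyne to temper this slightly.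

A convention is needed before any energy is quoted: the level is ωB97M-V/def2-TZVP//B3LYP-D3(BJ)/def2-SVP in the gas phase and the energies are given in electronic energy, unless something else is named; a barrier is counted from the separated molecules. For this saddle point the calculation finds a barrier in electronic energy above the separated molecules at ωB97M-V/def2-TZVP//B3LYP-D3(BJ)/def2-SVP in the gas phase that comes to 18.6 kcal/mol. On the height of the climb, the blind forecast of 17.0 kcal/mol for the barrier in electronic energy above the separated molecules at ωB97M-V/def2-TZVP//B3LYP-D3(BJ)/def2-SVP in the gas phase came out 1.6 kcal/mol too low, which counts as a hit. As for the two sides of the equation, the blind forecast of -62.0 kcal/mol for the reaction energy in electronic energy between the separate, relaxed molecules of the two sides at ωB97M-V/def2-TZVP//B3LYP-D3(BJ)/def2-SVP in the gas phase came out 11.4 kcal/mol too high.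

The same saddle point can then be quoted in other kinds of energy. For the zero-point energy, going from electronic energy to electronic energy with zero-point energy at B3LYP-D3(BJ)/def2-SVP in the gas phase moves the barrier, counted from the separated molecules, by 0.6 kcal/mol, which counts as about the same. For the enthalpy, going from electronic energy to enthalpy at B3LYP-D3(BJ)/def2-SVP in the gas phase moves the barrier, counted from the separated molecules, by 0.0 kcal/mol, which counts as about the same. The free energy is a different matter: going from electronic energy to free energy (harmonic, 1 atm) at B3LYP-D3(BJ)/def2-SVP in the gas phase raises the barrier, counted from the separated molecules, by 11.2 kcal/mol. With the other treatment of the low modes, going from electronic energy to free energy (low modes after Grimme, 1 atm) at B3LYP-D3(BJ)/def2-SVP in the gas phase raises the barrier, counted from the separated molecules, by 11.7 kcal/mol. The standard state of a free energy is the reference concentration or pressure assigned to every species, and for dissolved species the usual choice is a fixed molar concentration in place of a fixed gas pressure. With that choice of standard state, the optimised structures yield a barrier in free energy (low modes after Grimme, 1 M) above the separated molecules at ωB97M-V/def2-TZVP//B3LYP-D3(BJ)/def2-SVP in the gas phase that comes to 28.4 kcal/mol.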